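Student: How high is the barrier when `COC#N` adds to `C/C=C(/C)N`, and what does the saddle point look like?

Let me begin with what a forecaster could see, and what not. It saw the drawn structures, the list of changing bonds, and the method to be used; it saw no calculated number. The whole step is `C[O:2][C:4]#N.C/[CH:6]=[C:1](/C)N>>C[O:2][C@H:6](C)[C@:1](C)(N)[C:4]#N`. Reading the drawing, C4-C1 forms, O2-C6 forms and O2-C4 breaks. C1 carries the amino group and a methyl group, C6 a methyl group and a hydrogen. The product is one molecule, `C[O:2][C@H:6](C)[C@:1](C)(N)[C:4]#N`, and the reacting atoms C1, C4, O2 and C6 make a ring of four at the transition state.

From these structures the forecaster reasoned that a four-centre addition of a sigma bond to a pi bond should have poor orbital overlap, so that the barrier would be high. The forecaster argued that the nucleophilic carbon of the amine partner should be C6, while the electrophilic carbon C4 would have to attach to C1. It reasoned that in this mismatched sense the amino group could not push electron density toward C4, so that the barrier should stand above that of a matched addition. On the geometry, the forecaster thought that the breaking bond O2-C4 would have to be substantially stretched before the new bonds develop. It expected O2-C6 to be long still, since the methoxy oxygen would close on C6 last. With one bond stretched and the other expected to be far from its final length, the forecaster judged that the transition state would be central.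

Bond orders (Wiberg, IAO basis) and IAO charges are ours, at B3LYP-D3(BJ)/def2-SVP on the geometries of the RGD1 data set. The saddle point and the energies are that set's own: electronic energies at B3LYP-D3/TZVP in the gas phase, each side as the set optimised it, each molecule on its own. The set assigned the saddle point to this reaction with a trained classifier, and it reports no path followed from it at a DFT level.

Take the geometry of the four-membered ring at the saddle point, bond by bond. The optimised structure has C4-C1 measuring 1.63 Å at the transition state. Next to it stands O2-C6 measuring 1.99 Å. For this carbon-oxygen contact, the forecast of 2.10 Å for O2-C6 is 0.11 Å longer than the calculated value and counts as a hit. The breaking bond comes out as O2-C4 measuring 1.51 Å. The forecast of 1.90 Å for O2-C4 is 0.39 Å longer than the calculated value.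

Now ask how far each bond has come, in bond orders. On the carbon-carbon bond: C4-C1 stands at 74% of its change in bond order. For the two bonds at oxygen, O2-C6 stands at 40% of its change in bond order, and O2-C4 stands at 38% of its change in bond order. The guess that O2-C4 would be substantially stretched before the new bonds develop does not hold: C4-C1 is well ahead of it. Averaged, the three forming and breaking bonds have made 51% of their change in bond order on average. As to where that places the saddle point, the blind forecast that the transition state would be central holds: the saddle point is central.

The energies remain. Between the two sides the calculation gives a reaction energy of -21.8 kcal/mol. For the way back there is a reverse barrier above the product that comes to 68.5 kcal/mol. In the forward direction the data set has a 46.7 kcal/mol barrier above the separate reactants. And to your question of height: the blind forecast of 70.0 kcal/mol for the barrier lies 23.3 kcal/mol over the calculated value.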